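`CCC(=O)[N-:4][N+:5](C)=[CH2:7].N#CC[CH:6]=[CH2:2]`

Notes on this step, starting from the drawing.

Go atom by atom around the reacting centres. N4 carries the formal negative charge and has the propanoyl group directly on it, so its neighbours are the carbonyl carbon and N5. N5 carries the formal positive charge and a methyl group, and it is double-bonded to C7, a plain methylene end. In the other partner, C6 and C2 are the two alkene carbons: C2 is the terminal methylene, and C6 holds the cyanomethyl group, whose cyano group is separated from C6 by one methylene.

The reaction as drawn: `CCC(=O)[N-:4][N+:5](C)=[CH2:7].N#CC[CH:6]=[CH2:2]>>CCC(=O)[N:4]1[N:5](C)[CH2:7][C@H:6](CC#N)[CH2:2]1`

As drawn, from left to right, this step is a 1,3-dipolar cycloaddition of an azomethine imine to an alkene.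

Now compare the two sides. C7-C6 forms and N4-C2 forms, so those are the two new bonds. C7-N5 drops to a single bond, and C6-C2 drops to a single bond. The product is drawn with a ring of five atoms that holds both nitrogens side by side. Walking around it from N4: N5 with its methyl, C7, C6 with the cyanomethyl group, C2, and back to N4. Both formal charges are gone on the product side. The propanoyl, methyl and cyano groups keep their own bonds as drawn. The transition state in the calculation has the exo shape, with cyanomethyl as the reference group.

Two conventions to fix for the rest of these notes: the level is B3LYP-D3(BJ)/def2-SVP in the gas phase, the energies are given in electronic energy and a barrier is counted from the complex of the two partners, unless something else is named. Also, the charges are IAO charges and the bond orders are of Wiberg's kind, in the IAO basis.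

Atoms to watch along the path: C7 with C6, and N4 with C2. Once 3% of the stretch of the path in which the bonds change lies behind, the electronic energy at B3LYP-D3(BJ)/def2-SVP in the gas phase has come to 5.4 kcal/mol above the complex of the two partners; C7-C6 measures 2.95 Å (bond order 0.05), N4-C2 measures 2.67 Å (0.06).

Where does the transition state lie? The transition state is reached at 49% of the stretch of the path in which the bonds change.

How high is that saddle point? The climb comes out as a barrier of 11.5 kcal/mol at B3LYP-D3(BJ)/def2-SVP in the gas phase, in electronic energy, above the complex of the two partners. Right beside it stands a barrier of 15.7 kcal/mol at ωB97M-V/def2-TZVP//B3LYP-D3(BJ)/def2-SVP in the gas phase, in electronic energy, above the complex of the two partners.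

How far have the two forming bonds moved at the transition state? At the transition state the two forming bonds stand, on average, at 32% of their change in bond order; under 40% counts as early and over 60% as late, so it is early; the per cent of the stretch measures something else, the place on the way. The path runs in one stage.

Same four atoms again: C7, C6, N4 and C2. Once 73% of the stretch of the path in which the bonds change lies behind, the electronic energy at B3LYP-D3(BJ)/def2-SVP in the gas phase has come to 1.4 kcal/mol above the complex of the two partners; C7-C6 measures 1.88 Å (bond order 0.74), N4-C2 measures 1.97 Å (0.63). At 73% of that stretch the path is not yet at its end: the energy there lies 38.4 kcal/mol above the minimum at the product end of the path. Across the whole step the calculation gives a reaction energy of -37.0 kcal/mol at B3LYP-D3(BJ)/def2-SVP in the gas phase, in electronic energy, between the minima at the two ends of the path.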